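Which bonds have to be made and broken in `CCO[C@@]1(C)C[C@:8]2(C)[N:4]=[N:5][C@H:9]1[N:6]=[N:7]2>>CCO[C@@]1(C)C[C:8](C)=[N:4][N:5]=[CH:9]1.[N:6]#[N:7]`?

Two bonds have to break, C8-N7 and N6-C9, and the remaining changes are changes of bond order between atoms that are already joined. As drawn, from left to right, this step is a retro-Diels-Alder loss of dinitrogen from the bicyclic adduct of an azine and an alkene.

Look at the reactant: it is a bicycle whose bridgeheads are C8 and C9, and three bridges of two atoms each run between them. One bridge is N4 doubly bonded to N5, another is N6 doubly bonded to N7, and the third is a methylene group on C8 joined to a quaternary carbon on C9. C8 carries a methyl group and C9 a hydrogen, while the quaternary carbon carries a methyl group and an ethoxy group. N7-N6 rises to a triple bond and leaves as dinitrogen. C8-N4 and C9-N5 each rise to a double bond, and N5-N4 drops to a single bond. The new ring has six members, with C8 bearing its methyl group and C9 its hydrogen, each now doubly bonded to nitrogen.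

The geometries come from B3LYP-D3(BJ)/def2-SVP; the barriers, electronic energies in the gas phase, count from the reactant at its lowest located minimum. The barrier of this step: 9.3 kcal/mol at B3LYP/def2-SVP; 9.6 kcal/mol at B3LYP-D3(BJ)/def2-SVP; the move, +0.3 kcal/mol. Over 376 steps of the class, computed alike, that change has a median of +0.3 kcal/mol; its middle eight tenths run from +0.1 kcal/mol to +0.6 kcal/mol: this step lies inside that span. In the median the class hardly moves, by +0.3 kcal/mol: what matters is the allowance; for a next step of this class computed alike, add the class's median to its barrier at B3LYP/def2-SVP and allow 0.3 kcal/mol either way for the barrier at B3LYP-D3(BJ)/def2-SVP: eight of ten or more of the counted steps lay inside. This step's own barriers, 9.3 kcal/mol at B3LYP/def2-SVP and 9.6 kcal/mol at B3LYP-D3(BJ)/def2-SVP, differ by 0.3 kcal/mol; the class's median added gives a sum of 9.6 kcal/mol, 0.0 kcal/mol away: within the allowance. The 376 steps counted include this step.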